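The opening thought on seeing these structures goes to one sulfur and one chlorine-bearing carbon: `CC(=O)C[S:6]C.CCC[CH2:8][Cl:7]>>CCC[CH2:8][S@+:6](C)CC(C)=O.[Cl-:7]`. The step drawn here, read from left to right, is a bimolecular alkylation of a sulfide by an alkyl halide to a sulfonium salt. Partner A is `C[S:6]CC(C)=O`, which bears S6, and partner B is `CCC[CH2:8][Cl:7]`, which bears Cl7 and C8. What can be read off the drawing? In partner A, S6 carries a methyl group and a methylene group, and that methylene is joined to a ketone carbonyl. In partner B, C8 is the end carbon of a butyl chain and carries Cl7. The new bond S6-C8 forms, and C8-Cl7 breaks.

The forecaster reasoned that S6 would attack C8 from the side opposite Cl7. The forecaster argued that the ketone carbonyl would pull electron density from sulfur through the sigma framework. It reasoned that S6 would then be a weaker nucleophile than the sulfur of a plain sulfide. Chloride was thought to be a decent leaving group and no excellent one. The forecaster guessed a figure for the barrier above the complex of the two partners. The forecaster pictured C8-Cl7 stretched considerably beyond its normal length. S6-C8 should still be long at the saddle point, with both partial bonds of comparable extension. The forecaster concluded that the transition state would be central.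

What has to be known before any of this can be tested? The path itself comes ahead of everything. The path runs in one stage, through a saddle point with a single imaginary frequency of 366i cm-1. How straight is the line of attack? The computed geometry has an angle S6-C8-Cl7 of 159° at the transition state.

What length does the new bond have at that saddle point, and what is its yardstick? The calculation sets S6-C8 measuring 1.84 Å at the product end of the path beside S6-C8 measuring 2.48 Å at the transition state. The forecast of 2.45 Å for S6-C8 was 0.03 Å too short, which counts as a hit. And the bond that breaks? The optimised structures start from C8-Cl7 measuring 1.84 Å at the reactant end of the path and arrive at C8-Cl7 measuring 2.48 Å at the transition state. The forecast of 2.40 Å for C8-Cl7 was 0.08 Å too short, which counts as a hit.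

How much does it cost to reach that geometry? The terms have to be fixed before a height can mean anything: unless something else is named, an energy here is an electronic energy at ωB97M-V/def2-TZVP on geometries from B3LYP-D3(BJ)/ma-def2-SVP (with p functions on hydrogen) in a conductor-like polarizable continuum model of acetonitrile, and a barrier is counted from the complex of the two partners; the geometries were optimised in that medium too. Which partner pays for the trip? Here the electronic distortion energy of partner B at B3LYP-D3(BJ)/ma-def2-SVP (with p functions on hydrogen) in a conductor-like polarizable continuum model of acetonitrile, 26.3 kcal/mol, is larger than that of partner A, 0.2 kcal/mol. Against that stands an electronic interaction energy of -11.9 kcal/mol between the two distorted partners at the transition state at B3LYP-D3(BJ)/ma-def2-SVP (with p functions on hydrogen) in a conductor-like polarizable continuum model of acetonitrile. The 0.2 kcal/mol of electronic energy to distort partner A, the 26.3 kcal/mol of electronic energy to distort partner B and the electronic interaction energy of -11.9 kcal/mol between them add up to the barrier of 14.6 kcal/mol in electronic energy above the separated molecules at B3LYP-D3(BJ)/ma-def2-SVP (with p functions on hydrogen) in a conductor-like polarizable continuum model of acetonitrile. What remains is the height of the step itself, and the calculation arrives at a barrier in electronic energy above the complex of the two partners at ωB97M-V/def2-TZVP//B3LYP-D3(BJ)/ma-def2-SVP (with p functions on hydrogen) in a conductor-like polarizable continuum model of acetonitrile that comes to 26.4 kcal/mol. The blind forecast of 25.0 kcal/mol for the barrier in electronic energy above the complex of the two partners at ωB97M-V/def2-TZVP//B3LYP-D3(BJ)/ma-def2-SVP (with p functions on hydrogen) in a conductor-like polarizable continuum model of acetonitrile was 1.4 kcal/mol too low, which counts as a hit. And what lies between the two ends of the path? The answer is a reaction energy of -0.2 kcal/mol in electronic energy between the minima at the two ends of the path at ωB97M-V/def2-TZVP//B3LYP-D3(BJ)/ma-def2-SVP (with p functions on hydrogen) in a conductor-like polarizable continuum model of acetonitrile.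

Which direction of electron flow do the frontier orbitals speak for? The gap from the HOMO of partner B to the LUMO of partner A at B3LYP-D3(BJ)/ma-def2-SVP (with p functions on hydrogen), 7.0 eV, is larger than the gap from the HOMO of partner A to the LUMO of partner B at B3LYP-D3(BJ)/ma-def2-SVP (with p functions on hydrogen), 6.6 eV. To follow charge and bonds along the path, two terms need a meaning: by bond order is meant the Wiberg bond order in the IAO basis, by charge the IAO charge, at B3LYP-D3(BJ)/ma-def2-SVP (with p functions on hydrogen). How much charge has crossed between the molecules? Partner A has given up 0.31 e of charge at the transition state. Where does it show on the atoms? Sulfur goes from a charge of 0.08 e on S6 at the reactant end of the path to a charge of 0.30 e on S6 at the transition state. Chlorine goes from a charge of -0.20 e on Cl7 at the reactant end of the path to a charge of -0.71 e on Cl7 at the transition state.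

One question is left: how far have the two bonds come? The saddle point has S6-C8 with a bond order of 0.39 and C8-Cl7 with a bond order of 0.37. S6-C8 stands at 41% of its change in bond order. Beside it, C8-Cl7 stands at 61% of its change in bond order. The two forming and breaking bonds have made 51% of their change in bond order on average, with a synchronicity of 0.81 at the transition state. The blind forecast that the transition state would be central holds: the transition state is central.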